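`Cl[C:8]([CH:2]=[C:5]=[O:6])=[O:1].CC(C)(C)C[C:3](C)=[O:7]>>CC(C)(C)C[C@@:3]1(C)[O:1][C:8](Cl)=[CH:2][C:5](=[O:6])[O:7]1`

`Cl[C:8]([CH:2]=[C:5]=[O:6])=[O:1].C[C:3](CC(F)F)=[O:7]>>C[C@:3]1(CC(F)F)[O:1][C:8](Cl)=[CH:2][C:5](=[O:6])[O:7]1`

The pair shown is made of two reactions of a single class: from left to right as drawn, a [4+2] cycloaddition of an alpha-oxoketene with a carbonyl compound to a 1,3-dioxin-4-one each time.

One swap separates the two: the tert-butyl member has a tert-butyl group where the difluoromethyl member has a difluoromethyl group. The left-hand side of each member holds two molecules: the alpha-oxoketene `Cl[C:8]([CH:2]=[C:5]=[O:6])=[O:1]` and a carbonyl compound with C3 as its carbonyl carbon and O7 as its oxygen. The right-hand side of each holds one molecule, built on a six-membered ring that runs C3, O1, C8, C2, C5, O7. For both members, two bonds are new on the right: O1-C3 and C5-O7. No bond is gone outright. O1-C8 drops to a single bond. C3-O7 drops to a single bond. C2-C5 drops to a single bond. C8-C2 rises to a double bond. Now the swapped group. On the left, C3 carries a methyl group and a methylene carbon, and the swapped group hangs on that methylene carbon. It is neither on an atom whose bonds change nor next to one: it stands one atom further off. On the right it has the same place, on the methylene carbon attached to the ring at C3.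

Either member's reaction energy is a difference between the separate, relaxed molecules of the two sides: right-hand side less left-hand side; lower means more negative or less positive, and a lower member is named only where the two differ by more than 1.0 kcal/mol; only the medium changes; the reaction energies stay electronic and at B3LYP-D3(BJ)/def2-SVP; the same structures, those optimised in the gas phase, are used in both media.

In the gas phase the tert-butyl member shows a reaction energy of -17.8 kcal/mol, the difluoromethyl member one of -19.4 kcal/mol: a difference of 1.6 kcal/mol, and the difluoromethyl member lies lower.

The reaction energies in a conductor-like polarizable continuum model of toluene are -16.8 kcal/mol (the tert-butyl member) and -17.8 kcal/mol (the difluoromethyl member): a difference of 1.0 kcal/mol, too close to call.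

The difference, the difluoromethyl member's reaction energy less the tert-butyl member's, is what a formal exchange would cost or give: the difluoromethyl member's reaction forwards together with the tert-butyl member's backwards.

The step from the gas phase to the conductor-like model of toluene changes the reaction energy of the tert-butyl member by +1.0 kcal/mol and that of the difluoromethyl member by +1.6 kcal/mol; the difference was -1.6 kcal/mol and becomes -1.0 kcal/mol: a change of 0.6 kcal/mol.

From 468 reactions of this class 824 pairs were formed and counted: a reaction energy shifts by 0.9 kcal/mol in the median, a difference by 0.3 kcal/mol (sizes only); eight in ten differences change by 0.6 kcal/mol at most; of 551 pairs with a lower member in the gas phase, that member is still the lower in the conductor-like model of toluene in 524, the other one in none, and the call is too close in 27; this pair was itself counted.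

If a further pair from the class is to be judged, carry the difference in the gas phase over unchanged; eight times out of ten the difference in the conductor-like model of toluene lies within 0.6 kcal/mol of that; of the 551 ranked pairs the ranking survives in 524; single reaction energies are shifted at least twice as much, 0.9 kcal/mol against 0.3 kcal/mol in the median; what is measured is the change of medium, not the error of the continuum model.

The rule, applied to this pair, misses by 0.6 kcal/mol, within the 0.6 kcal/mol allowed; and a ranking is possible in the gas phase (the difluoromethyl member lower) but not in the conductor-like model of toluene.

How often such an estimate holds was counted on some computed cases of the class; for further cases it may hold less often.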